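`CCC[C:2](=[CH2:4])[CH2:1][B-:6](F)(F)[N+:7](C)=[CH2:5]`

One bond has to be made and one broken in this case: C4-C5 forms, joining the terminal methylene carbon C4 of the allyl group to the imine carbon C5, and C1-B6 breaks, detaching the other methylene carbon of the same allyl group, C1, from boron. The reaction as drawn is `CCC[C:2](=[CH2:4])[CH2:1][B-:6](F)(F)[N+:7](C)=[CH2:5]>>CCC[C:2]([CH2:4][CH2:5][N:7](C)[B:6](F)F)=[CH2:1]`. The step drawn here, read from left to right, is a transfer of the allyl group from boron to the imine carbon within the adduct of an allylborane with an imine, over a ring of six, giving an aminoborane.

The reactant deserves a careful reading. Boron B6 carries two fluorines, the carbon C1 and the nitrogen N7, and it bears the formal negative charge. N7 carries a methyl group, is double-bonded to the methylene carbon C5 and bears the formal positive charge. C2, the central carbon of the allyl group, carries a propyl chain, is double-bonded to C4 and is single-bonded to C1. The product has no formal charges. In it, B6 has the two fluorines and N7 as its neighbours, N7 carries the methyl group, B6 and C5, and a chain runs from C5 through C4 to C2, which is double-bonded to C1. In the same step, C2-C1 rises to a double bond, C4-C2 drops to a single bond and N7-C5 drops to a single bond. The propyl chain on C2, the methyl group on N7 and the two fluorines on B6 appear on both sides as drawn.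

The account below follows the path from the reactant end to the product end, with attention on C4-C5 and C1-B6. The level is B3LYP-D3(BJ)/def2-SVP in the gas phase, the energies are given in electronic energy and a barrier is counted from the minimum at the reactant end of the path, unless something else is named. By bond order is meant the Wiberg bond order in the IAO basis.

Where do C4-C5 and C1-B6 stand on the climb? At 24% of the stretch of the path in which the bonds change, the electronic energy at B3LYP-D3(BJ)/def2-SVP in the gas phase is 7.6 kcal/mol above the minimum at the reactant end of the path, with C4-C5 at 2.46 Å (bond order 0.16), C1-B6 at 1.71 Å (0.77). C4 and C5 are the atoms of the new bond, C1 and B6 those of the old one.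

Where does the transition state lie? The transition state is reached at 46% of the stretch of the path in which the bonds change. Judged by how far the bond changes have come, the transition state is early. At that saddle point the atoms C1, C2, C4, C5, N7 and B6 form a ring of six, in the shape of a boat.

How high is the transition state? The step has a barrier of 11.1 kcal/mol at B3LYP-D3(BJ)/def2-SVP in the gas phase, in electronic energy, above the minimum at the reactant end of the path. Beside it stands a barrier of 15.0 kcal/mol at ωB97M-V/def2-TZVP//B3LYP-D3(BJ)/def2-SVP in the gas phase, in electronic energy, above the minimum at the reactant end of the path. The path runs in one stage.

What has become of C4-C5 and C1-B6 on the far side of the transition state? At 76% of the stretch of the path in which the bonds change, the electronic energy at B3LYP-D3(BJ)/def2-SVP in the gas phase is 4.0 kcal/mol below the minimum at the reactant end of the path, with C4-C5 at 1.70 Å (bond order 0.88), C1-B6 at 2.20 Å (0.19). At 76% of that stretch the path is not yet at its end: the energy there lies 19.1 kcal/mol above the minimum at the product end of the path. The step as a whole has a -23.1 kcal/mol reaction energy at B3LYP-D3(BJ)/def2-SVP in the gas phase, in electronic energy, between the minima at the two ends of the path.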